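Bonds to make and break, straight from the drawing: `C/C(C1OCCO1)=[C:4]1/[CH2:2][C:9](=O)[O:7]1>>CC(C1OCCO1)=[C:4]=[CH2:2].O=[C:9]=[O:7]`. As drawn, from left to right, this step is a loss of carbon dioxide from a 4-alkylidene beta-lactone to an allene. Two bonds break, C2-C9 and O7-C4, and no atom pair that was apart in the reactant gets joined. Note to self, the four-membered ring runs C4, C2, C9, O7 and back to C4. C2 is a methylene carbon with two hydrogens, sitting between C4 and C9. C9 is the ring's carbonyl carbon: it bears a doubly bonded oxygen outside the ring and is singly bonded to O7. O7 is the ring oxygen, bridging C9 and C4. Outside the ring, C4 has a double bond to an unlabelled carbon, and that carbon carries a methyl group and a dioxolane ring, attached through the carbon between the two dioxolane oxygens. The two breaking bonds share no atom, so the ring comes apart into two fragments, one with C2 and C4, the other with C9 and O7. C2-C4 rises to a double bond, which leaves C4 as the middle carbon of the allene and C2 as its methylene end. C9-O7 rises to a double bond, and C9 with its two oxygens is carbon dioxide. Both barriers count from the reactant at its lowest located minimum, at B3LYP-D3(BJ)/def2-SVP in the gas phase, with geometries and harmonic frequencies of that level; in this class one molecule passes through the saddle point. The energy that vibrations keep at absolute zero, the zero-point energy, differs between starting point and saddle point: that difference is added to the electronic barrier. With zero-point energy the barrier of this step reads 43.5 kcal/mol, in electronic energy 46.4 kcal/mol: they differ by the correction, -2.9 kcal/mol. 60 steps of the class are counted: their median correction is -3.0 kcal/mol, and four of five run from -3.3 kcal/mol to -2.7 kcal/mol; this step's correction lies inside that range. With only the electronic barrier of a further step in hand: take off 3.0 kcal/mol, keep 0.3 kcal/mol as margin; at least four of five counted steps lay inside. Applied here the rule yields 43.4 kcal/mol, the calculation 43.5 kcal/mol; that leaves 0.1 kcal/mol, which is inside the margin.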